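What did the forecaster have on the board? It had the structures and the bonds that change, and no number of the calculation. Let us write the step up as it was drawn: `C/[N+:7]([CH2-:6])=[CH:8]/C.CCOC(=O)C[C:4]#[CH:1]>>CCOC(=O)C[C:4]1=[CH:1][C@@H:8](C)[N:7](C)[CH2:6]1`. As drawn, from left to right, this step is a 1,3-dipolar cycloaddition of an azomethine ylide to an alkyne. Of the two molecules, partner A is `[CH2-:6]/[N+:7](C)=[CH:8]\C`, which bears C6, N7 and C8, and partner B is `[CH:1]#[C:4]CC(=O)OCC`, which bears C1 and C4.

Let us take our time over the drawing. In partner A, N7 carries a formal plus charge and C6 a formal minus charge, and N7 sits between the two carbon ends C6 and C8. C8 bears a methyl group, and N7 bears another. In partner B, the triple bond joins C4 to the terminal carbon C1, and a methylene links C4 to the ester group. Two bonds form, C8-C1 and C6-C4, so a five-membered ring closes. In the product, C4 and C1 share a double bond within that ring, the C8-N7 double bond has become a single bond, and C4 keeps the side chain with the ester group.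

The forecaster judged the ylide to be an electron-rich dipole, with no stabilising acceptor on either terminus. It reasoned that the filled orbital of the ylide would carry the reaction. The forecaster judged the alkyne to be close to unactivated, since the methylene would insulate the triple bond from the ester group. The forecaster expected such a pair to react easily. It reasoned that the two new bonds should be unequal. The forecaster thought that the bare terminal C1 would have the largest empty orbital. The approach of C8 to C1 should therefore run ahead, and C6-C4 should stay the longer contact. The forecaster concluded that an easy reaction should have an early transition state, with both contacts still long.

We turn now to the calculation. Unless the sentence names something else, read every energy as electronic energy at ωB97M-V/def2-TZVP on geometries from B3LYP-D3(BJ)/def2-SVP in the gas phase and every barrier as measured from the separated molecules. The saddle point carries a single imaginary frequency of 322i cm-1, and the path runs in one stage.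

How high is the climb? The first figure for the board is a 6.2 kcal/mol barrier in electronic energy above the complex of the two partners at ωB97M-V/def2-TZVP//B3LYP-D3(BJ)/def2-SVP in the gas phase.

The second figure to write beside it is a -0.2 kcal/mol barrier in electronic energy above the separated molecules at ωB97M-V/def2-TZVP//B3LYP-D3(BJ)/def2-SVP in the gas phase.

The blind forecast of 7.0 kcal/mol for the barrier in electronic energy above the separated molecules at ωB97M-V/def2-TZVP//B3LYP-D3(BJ)/def2-SVP in the gas phase lies 7.2 kcal/mol over the calculated value. The minus sign means that the saddle point lies below the separated molecules, which first bind to a complex 6.4 kcal/mol below them.

Now the contacts, starting at the terminal carbon of partner B. The optimised structure has C8-C1 at 2.46 Å at the transition state. The forecast of 2.22 Å for C8-C1 is 0.24 Å shorter than the calculated value.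

At the other carbon of the triple bond, we find C6-C4 at 2.52 Å. The forecast of 2.35 Å for C6-C4 is 0.17 Å shorter than the calculated value.

For scale, we note C8-C1 at 1.51 Å at the product end of the path and C6-C4 at 1.51 Å.

How far have the bonds come at the saddle point? The bond orders are of Wiberg's kind, in the IAO basis and the charges are IAO charges, at B3LYP-D3(BJ)/def2-SVP. The two new bonds appear as C8-C1 with a bond order of 0.22 at the transition state and C6-C4 with a bond order of 0.21. For the bonds already present in the partners, we write down C8-N7 with a bond order of 1.34, C1-C4 with a bond order of 2.63 and C6-N7 with a bond order of 1.32.

Let us look at the motion through the saddle point. Of the stretching of the two forming bonds in the imaginary mode, C8-C1 makes up 49%. Along the path C8-C1 and C6-C4 change together, and the structure has a synchronicity of 0.98 at the transition state. C8-C1 has made 21% of its change in bond order at the transition state, and C6-C4 has made 20% of its change in bond order. The two forming bonds have made 20% of their change in bond order on average.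

That leaves the place of the saddle point on the path. The blind forecast that the transition state would be early holds: the transition state is early.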